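`C1CC1[C@@H]1C[C@H:7]2[CH:8]=[CH:6][C@@H:5]1[N:3]=[N:1]2>>C1CC1[C@@H]1C[CH:7]=[CH:8][CH:6]=[CH:5]1.[N:1]#[N:3]`

`C[Se][C@H]1C[C@@H:7]2[CH:8]=[CH:6][C@H:5]1[N:3]=[N:1]2>>C[Se][C@H]1C[CH:7]=[CH:8][CH:6]=[CH:5]1.[N:1]#[N:3]`

One class holds both reactions shown: taken from left to right as drawn, either one is a retro-Diels-Alder loss of dinitrogen from the bridged adduct of an azine and an alkene or allene.

One group separates the two reactions: the cyclopropyl member has a cyclopropyl group where the methylseleno member has a methylseleno group, bound to the ring through selenium. On the left-hand side of each reaction stands a single bridged bicycle. Its bridgeheads are C5 and C7, and three bridges of two atoms join them: the nitrogen atoms N3 and N1, linked by a double bond; the alkene carbons C6 and C8; and a saturated bridge made of a methylene and the carbon that bears the changed group. On the right-hand side stand two molecules: dinitrogen and a six-membered carbon ring with two double bonds. The bonds C7-N1 and N3-C5 are gone. C7-C8 rises to a double bond, and C5-C6 rises to a double bond. C6-C8 drops to a single bond. N1-N3, double on the left-hand side, is a triple bond on the right-hand side. The changed group stands on no atom whose bonds change. Its carbon, which carries no label, is bonded directly to C5 on both sides, so the group sits next to C5. C7 lies one methylene away from that carbon.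

Neither the kind of energy nor the medium changes: each number is an electronic reaction energy in the gas phase; for both members the reaction energy is taken between the separate, relaxed molecules of the two sides, right-hand side less left-hand side; two reaction energies within 1.0 kcal/mol of each other are too close to call; otherwise the more negative one is named as the lower; at neither level is a structure relaxed again: reactants and products stand as optimised at B3LYP-D3(BJ)/def2-SVP.

At B3LYP/def2-SVP the cyclopropyl member shows a reaction energy of -39.3 kcal/mol, the methylseleno member one of -42.9 kcal/mol: a difference of 3.6 kcal/mol, and the methylseleno member lies lower.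

The cyclopropyl member has a reaction energy of -34.4 kcal/mol at B3LYP-D3(BJ)/def2-SVP, the methylseleno member one of -38.3 kcal/mol: the methylseleno member is lower in reaction energy by 3.9 kcal/mol.

Run the methylseleno member's reaction forwards and the cyclopropyl member's backwards, on paper: the energy of that exchange is the methylseleno member's reaction energy less the cyclopropyl member's.

Between B3LYP/def2-SVP and B3LYP-D3(BJ)/def2-SVP the shifts in reaction energy are +4.9 kcal/mol for the cyclopropyl member, +4.6 kcal/mol for the methylseleno member; with its sign, the difference is -3.6 kcal/mol before and -3.9 kcal/mol after the change, 0.3 kcal/mol apart.

For 416 counted pairs from 385 reactions of the class, one reaction energy shifts by 5.3 kcal/mol and a pair's difference by 0.3 kcal/mol (median sizes); in eight pairs out of ten the difference changes by 0.6 kcal/mol at most; of 199 pairs with a lower member at B3LYP/def2-SVP, that member is still the lower at B3LYP-D3(BJ)/def2-SVP in 170, the other one in none, and the call is too close in 29; this pair is one of the pairs counted for the class.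

In the case of one more pair from this class, no correction is applied: the difference at B3LYP/def2-SVP is taken over at B3LYP-D3(BJ)/def2-SVP, and eight times out of ten that misses by 0.6 kcal/mol or less; the ranking is kept in 170 of 199 ranked pairs; single reaction energies are shifted at least twice as much, 5.3 kcal/mol against 0.3 kcal/mol in the median; the 0.6 kcal/mol reflects how the differences scatter, not how accurate either level is.

Carried over unchanged, this pair's difference would be off by 0.3 kcal/mol, within the 0.6 kcal/mol allowed; and the methylseleno member keeps the lower reaction energy from B3LYP/def2-SVP to B3LYP-D3(BJ)/def2-SVP.

How often such an estimate holds was counted on some computed cases of the class; for further cases it may hold less often.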